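In `CO[C:3]([C:9](C)=[CH2:8])=[CH2:5].FC(F)C[CH:1]=[O:7]>>CO[C:3]1=[C:9](C)[CH2:8][C@@H:1](CC(F)F)[O:7][CH2:5]1`, the left side has a methoxy group on C3 and a methyl group on C9, and these two carbons are joined to each other by a single bond. Each of them bears a methylene end: C5 on C3, C8 on C9. The other molecule, `[O:7]=[CH:1]CC(F)F`, has one carbon-oxygen double bond, C1-O7. Its C1 bears a hydrogen and a two-carbon chain whose outer carbon has two fluorines, and O7 bears no group at all.

Which bonds does the drawing ask for? Two bonds form, C8-C1 and C5-O7, each joining a methylene end of one molecule to an atom of the other. C9-C3 rises to a double bond. C8-C9, C3-C5 and C1-O7 each drop to a single bond. Read along the product, the atoms C3, C9, C8, C1, O7 and C5 close a six-membered ring, with the methoxy group and the methyl group on its one double bond and the fluorinated chain on C1.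

The step drawn here, read from left to right, is a hetero-Diels-Alder reaction of a diene with a heterodienophile.

Where do the structures come from? The saddle point and the minima on both sides were optimised at B3LYP-D3(BJ)/def2-SVP. At the saddle point the reacting atoms form a ring of six atoms, and the shape is endo. Every other level named below is a single point on those same structures.

What does each of these other levels do to the barrier of this one saddle point? Unless something else is named, an energy here is an electronic energy at B3LYP-D3(BJ)/def2-SVP in the gas phase and a barrier is counted from the separated molecules. A change of basis set opens the series: from B3LYP-D3(BJ)/def2-SVP to B3LYP-D3(BJ)/def2-TZVP//B3LYP-D3(BJ)/def2-SVP the barrier, counted from the separated molecules, rises by 3.2 kcal/mol; both barriers are in electronic energy in the gas phase. A change of functional on the same basis set comes next: from B3LYP-D3(BJ)/def2-SVP to PBE0-D3(BJ)/def2-SVP//B3LYP-D3(BJ)/def2-SVP the barrier, counted from the separated molecules, falls by 2.1 kcal/mol; both barriers are in electronic energy in the gas phase. A third functional on that basis set makes the third case: from B3LYP-D3(BJ)/def2-SVP to ωB97X-D/def2-SVP//B3LYP-D3(BJ)/def2-SVP the barrier, counted from the separated molecules, rises by 3.2 kcal/mol; both barriers are in electronic energy in the gas phase. The last single point changes functional and basis set both: from B3LYP-D3(BJ)/def2-SVP to ωB97X-D/6-311+G(d,p)//B3LYP-D3(BJ)/def2-SVP the barrier, counted from the separated molecules, rises by 4.2 kcal/mol; both barriers are in electronic energy in the gas phase.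

How high is the barrier at each level? In the calculation, the geometry's own level stands at the head of the series, with a barrier that comes to 19.9 kcal/mol above the separated molecules, in electronic energy at B3LYP-D3(BJ)/def2-SVP in the gas phase. The change of basis set brings a barrier that comes to 23.1 kcal/mol above the separated molecules, in electronic energy at B3LYP-D3(BJ)/def2-TZVP//B3LYP-D3(BJ)/def2-SVP in the gas phase. The next single point has a barrier that comes to 17.8 kcal/mol above the separated molecules, in electronic energy at PBE0-D3(BJ)/def2-SVP//B3LYP-D3(BJ)/def2-SVP in the gas phase. The third has a barrier that comes to 23.1 kcal/mol above the separated molecules, in electronic energy at ωB97X-D/def2-SVP//B3LYP-D3(BJ)/def2-SVP in the gas phase. The last has a barrier that comes to 24.1 kcal/mol above the separated molecules, in electronic energy at ωB97X-D/6-311+G(d,p)//B3LYP-D3(BJ)/def2-SVP in the gas phase.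

And what lies between the two sides of the step? For the geometry's own level, the calculation finds a reaction energy that comes to -26.6 kcal/mol between the separate, relaxed molecules of the two sides, in electronic energy at B3LYP-D3(BJ)/def2-SVP in the gas phase. The change of basis set brings a reaction energy that comes to -19.7 kcal/mol between the separate, relaxed molecules of the two sides, in electronic energy at B3LYP-D3(BJ)/def2-TZVP//B3LYP-D3(BJ)/def2-SVP in the gas phase. The next single point has a reaction energy that comes to -34.8 kcal/mol between the separate, relaxed molecules of the two sides, in electronic energy at PBE0-D3(BJ)/def2-SVP//B3LYP-D3(BJ)/def2-SVP in the gas phase. The third has a reaction energy that comes to -31.8 kcal/mol between the separate, relaxed molecules of the two sides, in electronic energy at ωB97X-D/def2-SVP//B3LYP-D3(BJ)/def2-SVP in the gas phase. The last has a reaction energy that comes to -26.5 kcal/mol between the separate, relaxed molecules of the two sides, in electronic energy at ωB97X-D/6-311+G(d,p)//B3LYP-D3(BJ)/def2-SVP in the gas phase.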